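The bonds to be made and broken carry their atom labels in the reaction as drawn: `[CH:2]#[N+:5][NH-:1].CC(C)O[CH:4]=[CH2:8]>>CC(C)O[C@H:4]1[NH:1][N:5]=[CH:2][CH2:8]1`. The step drawn here, read from left to right, is a 1,3-dipolar cycloaddition of a nitrile imine to an alkene. C2-C8 and N1-C4 are the two new bonds on the product side. On the left, the nitrile imine `[CH:2]#[N+:5][NH-:1]` is a chain of three atoms: C2 carries one hydrogen and a triple bond to N5, which has a positive formal charge, and N1 carries one hydrogen and a negative formal charge. The alkene `[CH2:8]=[CH:4]OC(C)C` has a methylene end at C8, and its other carbon, C4, carries one hydrogen and the oxygen of an isopropoxy group. On the right, `CC(C)O[C@@H:4]1[CH2:8][CH:2]=[N:5][NH:1]1` is one neutral molecule with a five-membered ring of C4, N1, N5, C2 and C8. No atoms part: C8-C4 drops to a single bond, and C2-N5 is drawn as a double bond. C4 is a stereocentre as drawn. All energies are electronic energies in the gas phase; the geometries come from B3LYP-D3(BJ)/def2-SVP and stay the same at both levels; by reaction energy is meant the difference between the separate, relaxed molecules of the two sides. This step's reaction energy reads -58.7 kcal/mol at B3LYP/def2-SVP and -63.3 kcal/mol at B3LYP-D3(BJ)/def2-SVP, a shift of -4.6 kcal/mol. Within the class, over 323 counted steps, the same change of level shifts the reaction energy by -7.1 kcal/mol in the median, by -9.2 kcal/mol to -5.6 kcal/mol in eight of ten; this step is among those counted and lies over that span. On a further step of the class, the estimate of the reaction energy at B3LYP-D3(BJ)/def2-SVP is the value at B3LYP/def2-SVP less 7.1 kcal/mol; the margin is 2.1 kcal/mol, that span's farthest reach from its median; the margin is on the shift between the two levels alone, not on how accurate either level is. This step by the rule: -58.7 kcal/mol less 7.1 kcal/mol comes to -65.8 kcal/mol; the calculation at B3LYP-D3(BJ)/def2-SVP has -63.3 kcal/mol; the difference, 2.5 kcal/mol, is outside the margin.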